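The groups next to the reacting atoms can be read straight off the drawing of `FC(F)(F)c1ccc([N:2]=[N+:9]=[N-:1])cc1.c1coc([C:4]#[CH:3])c1>>FC(F)(F)c1ccc(-[n:2]2[n:9][n:1][cH:3][c:4]2-c2ccco2)cc1`. As drawn, from left to right, this step is a 1,3-dipolar cycloaddition of an azide to an alkyne. The azide `FC(F)(F)c1ccc([N:2]=[N+:9]=[N-:1])cc1` is a chain of three nitrogens, N2, N9 and N1, with a formal plus charge on the central N9 and a formal minus charge on the terminal N1. N2 is the end joined to a benzene ring, and that ring carries a trifluoromethyl group para to N2. N1 bears no substituent. The alkyne `c1coc([C:4]#[CH:3])c1` is a terminal one: C3 bears a hydrogen, and C4 is joined to a furan ring at the ring carbon next to the furan oxygen. The drawing fixes which ends meet: N2, the nitrogen with the aryl ring, is paired with C4, the carbon with the furan ring, and N1 is paired with C3. Two bonds form, N2-C4 and N1-C3. The product `FC(F)(F)c1ccc(-[n:2]2[n:9][n:1][cH:3][c:4]2-c2ccco2)cc1` holds a new five-membered ring of three nitrogens and two carbons. In that ring N2 bears the aryl group, the neighbouring C4 bears the furan ring, and C3 bears its hydrogen, with C4-C3 and N9-N1 now drawn as ring bonds.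

Gas phase, electronic energies, barriers from the complex of the two partners; the geometries come from B3LYP-D3(BJ)/def2-SVP. 28.2 kcal/mol at M06-2X/def2-TZVP, 25.9 kcal/mol at ωB97M-V/def2-TZVP: this step's barrier moves by -2.3 kcal/mol between the two. The median move among 93 steps of its class computed alike is -2.4 kcal/mol; eight of ten of those steps lie between -2.8 kcal/mol and -1.9 kcal/mol: this step lies inside that span. The ωB97M-V/def2-TZVP barrier of a next step computed alike is estimated from its M06-2X/def2-TZVP barrier by adding the class's median, and 0.5 kcal/mol is the allowance: in eight of ten cases or more a counted step stayed within the allowance. If nothing is added, this step's barrier at M06-2X/def2-TZVP is 2.3 kcal/mol off the one at ωB97M-V/def2-TZVP; adding the median gives 25.8 kcal/mol and leaves 0.1 kcal/mol: within the allowance. This step is one of the 93 steps counted.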